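Which bonds have to be made and broken in `CC(=O)[N-:9][N+:6](C)=[CH2:1].C1CC1[CH:3]=[CH2:5]>>CC(=O)[N:9]1[N:6](C)[CH2:1][C@@H:3](C2CC2)[CH2:5]1`? The step drawn here, read from left to right, is a 1,3-dipolar cycloaddition of an azomethine imine to an alkene. Two bonds have to be made, C1-C3 and N9-C5, and none breaks outright: C1-N6 drops to a single bond, and C3-C5 drops to a single bond. Take the two molecules in turn, to see where those labels sit. The molecule `CC(=O)[N-:9][N+:6](C)=[CH2:1]` is an open chain with N6 at its centre. N6 carries a formal positive charge, a methyl group, a double bond to the methylene carbon C1 and a single bond to N9. N9 carries the formal negative charge and an acetyl group, attached through its carbonyl carbon. The reacting atoms of this molecule are C1 and N9, with N6 between them. The other molecule, `C1CC1[CH:3]=[CH2:5]`, is an alkene with a three-membered carbon ring attached to it. C3 carries one hydrogen and the cyclopropyl group, and C5 is a methylene end with two hydrogens. Of the two alkene carbons, the one bearing the cyclopropyl group bonds to C1, and the methylene end bonds to N9. The cyclopropyl group is drawn intact on both sides of the arrow. What is new in the product, `CC(=O)[N:9]1[N:6](C)[CH2:1][C@@H:3](C2CC2)[CH2:5]1`, is a five-membered ring that runs N9, N6, C1, C3, C5, with the two nitrogens adjacent. The formal charges are gone. N9 now bears the acetyl group and N6 the methyl group, C1 and C5 are ring methylene carbons, and C3 is a stereocentre bearing the cyclopropyl group and one hydrogen. The geometries come from B3LYP-D3(BJ)/def2-SVP; the barriers, electronic energies in the gas phase, count from the separated molecules. The transition state computed for this step is the endo one. The barrier of this step: 8.0 kcal/mol at B3LYP-D3(BJ)/def2-SVP; 13.6 kcal/mol at ωB97M-V/def2-TZVP; the move, +5.6 kcal/mol. The class's own record, 95 steps computed alike: a median move of +5.7 kcal/mol, eight of ten from +5.0 kcal/mol to +7.1 kcal/mol: this step lies inside that span. The barrier at B3LYP-D3(BJ)/def2-SVP with the class's median added came within 1.4 kcal/mol of the barrier at ωB97M-V/def2-TZVP in eight of ten or more of these steps: allow for as much on a next step of the class. Held against this step: the sum, 13.7 kcal/mol, lies 0.1 kcal/mol from the barrier at ωB97M-V/def2-TZVP, 13.6 kcal/mol: inside the allowance.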